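Student: How high is the barrier for this step, and how long are the new bonds at its transition state?

Tutor: Let us begin with the drawn structures: `O=C1C(C)=C(C(C(C)=C1O)=O)C(=O)/[CH:4]=[CH:5]/C=C/C.[CH:7]1[CH:1]=[CH:9]C[CH:3]=1.C(F)(c1cc(C(F)(F)F)cc(c1)NC(=S)Nc1cc(C(F)(F)F)cc(C(F)(F)F)c1)(F)F>>C1(=C(C)C(C(=C(C1=O)C)O)=O)C(=O)[C@@H:4]1[C@H:5]([C@@H:9]2[CH:1]=[CH:7][C@H:3]1C2)/C=C/C.c1(cc(cc(c1)C(F)(F)F)C(F)(F)F)NC(=S)Nc1cc(cc(C(F)(F)F)c1)C(F)(F)F`

This is a Diels-Alder reaction of an unsaturated carbonyl compound with a thiourea beside it.

Read the left side slowly. The substrate has a chain with a double bond between C5 and C4. C4 carries the ketone, and C5 carries a propenyl group. The ketone joins this chain to a six-membered ring bearing two ring carbonyls, a hydroxyl group and two methyl groups. The cyclopentadiene has double bonds at C9-C1 and C7-C3, and its methylene group links C9 to C3. The diaryl thiourea is drawn identically on both sides.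

Now read across the arrow. C5-C9 forms and C4-C3 forms. C5-C4, C9-C1 and C7-C3 each drop to a single bond, while C1-C7 becomes double. In the product the methylene group bridges C9 and C3.

Here is how one forecast went. The forecaster had the structures, the changing bonds, the method and what was asked, but no number. The forecaster reasoned that the ketone on C4 would be strongly electron-poor because a quinone ring is attached to it. It thought that the thiourea would make that ketone poorer still. The forecaster concluded that C5 would be the electrophilic site. C5-C9 should be the short bond at the transition state, and C4-C3 should be much longer. The forecaster judged that the cyclopentadiene and the strongly activated acceptor would push the barrier down. It reasoned that the substituted carbon C5 and the lost dienone conjugation would push the barrier up somewhat.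

Let us take the energies next.

The neural network potential OrbMol v2 produced coordinates and energies. The potential imitates ωB97M-V with def2-TZVPD. A small network trained on related steps at the potential's target DFT level corrected both geometries and energies.

The measure is gas-phase electronic energy, from the path's first minimum; in that minimum the molecules lie together as one complex.

For this step the calculation yields an 18.5 kcal/mol barrier. The blind forecast of 13.0 kcal/mol for the barrier lies 5.5 kcal/mol under the calculated value. The step as a whole comes out with a reaction energy of -17.2 kcal/mol from start to end of the path, where the products remain together as one complex. Only one starting arrangement and conformer of the partners was followed.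

Next come the bonds, beginning with the product as a yardstick. Its computed structure shows a C5-C9 separation of 1.57 Å at the product end of the path and C4-C3 measuring 1.58 Å at the path's product end.

Now look at the saddle point itself. The bond orders are Wiberg's, computed with GFN2-xTB. The two forming bonds show a C5-C9 bond order of 0.40 at the saddle and a C4-C3 bond order of 0.17. In the substrate's chain the same structure has a C5-C4 bond order of 1.35. Within the cyclopentadiene ring it has a C9-C1 bond order of 1.41, a C1-C7 bond order of 1.37 and a C7-C3 bond order of 1.54.

That leaves the distances you asked about. The saddle point has C5-C9 measuring 2.03 Å. The guess of 2.05 Å for C5-C9 is 0.02 Å longer than the calculated value. For the other new bond it has C4-C3 measuring 2.50 Å at the saddle. The guess of 2.65 Å for C4-C3 is 0.15 Å longer than the calculated value. A hydrogen bond that is not drawn joins a hydrogen on nitrogen of the diaryl thiourea to a carbonyl oxygen (two bonds from C4) at all three points. The carbonyl group on the alkene lies under the diene (endo), and the other approach is not told here.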